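Start with what sits on the reacting atoms. In `CC[CH:8]=[C:3]=O` the carbon C8 carries an ethyl group and one hydrogen, and it is double-bonded to C3, which is itself double-bonded to oxygen. In `CCO[CH:7]=[CH2:6]` the carbon C7 bears the ethoxy group through its oxygen, while C6 is a plain methylene end. The product `CCO[C@@H:7]1[C@H:8](CC)[C:3](=O)[CH2:6]1` is a four-membered ring with a ketone in it, the ethyl and ethoxy groups standing on neighbouring ring carbons.

Reading the two drawings against each other shows what has to happen. C8-C7 forms and C3-C6 forms. C8-C3 drops to a single bond, and C6-C7 drops to a single bond. The carbon-oxygen double bond at C3 is kept as the ring ketone.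

How high is the climb to the saddle point of this ring closure? And does one saddle point give one number, or does the number depend on how it is quoted? Before any energy comes in, the convention has to be fixed: energies are given in electronic energy at ωB97M-V/def2-TZVP//B3LYP-D3(BJ)/def2-SVP in the gas phase, unless something else is named, and a barrier is counted from the separated molecules.

Quoted in that way, the ring closure has a barrier of 17.6 kcal/mol in electronic energy above the separated molecules at ωB97M-V/def2-TZVP//B3LYP-D3(BJ)/def2-SVP in the gas phase.

What do other methods give for the very same geometries? Side by side, keeping the structures of the saddle point and of the minima on both sides as B3LYP-D3(BJ)/def2-SVP gave them, the barrier in electronic energy above the separated molecules in the gas phase is 13.2 kcal/mol at B3LYP-D3(BJ)/def2-SVP, 15.3 kcal/mol at B3LYP-D3(BJ)/def2-TZVP, 18.1 kcal/mol at M06-2X/def2-TZVP and 17.6 kcal/mol at ωB97M-V/def2-TZVP.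

Each of these can also be set against the method that produced the geometries. With the same functional, in electronic energy in the gas phase, the change from B3LYP-D3(BJ)/def2-SVP to B3LYP-D3(BJ)/def2-TZVP//B3LYP-D3(BJ)/def2-SVP raises the barrier, counted from the separated molecules, by 2.2 kcal/mol. With another functional, in electronic energy in the gas phase, the change from B3LYP-D3(BJ)/def2-SVP to M06-2X/def2-TZVP//B3LYP-D3(BJ)/def2-SVP raises the barrier, counted from the separated molecules, by 5.0 kcal/mol.

What does a surrounding medium do to the number? The calculation covers two solvents, each described by two continuum models. For toluene, going from the gas phase to a conductor-like polarizable continuum model of toluene at B3LYP-D3(BJ)/def2-SVP, in electronic energy, lowers the barrier, counted from the separated molecules, by 2.4 kcal/mol. In the other description of toluene, going from the gas phase to the SMD (solvation model based on density) continuum model of toluene at B3LYP-D3(BJ)/def2-SVP, in electronic energy, lowers the barrier, counted from the separated molecules, by 2.5 kcal/mol. For acetonitrile, going from the gas phase to a conductor-like polarizable continuum model of acetonitrile at B3LYP-D3(BJ)/def2-SVP, in electronic energy, lowers the barrier, counted from the separated molecules, by 4.6 kcal/mol. Finally, going from the gas phase to the SMD (solvation model based on density) continuum model of acetonitrile at B3LYP-D3(BJ)/def2-SVP, in electronic energy, lowers the barrier, counted from the separated molecules, by 5.0 kcal/mol.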